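`C[N:7]=[C:9]=NCC#N.C[C:2](=[O:8])[OH:1]`

C9 is the central carbon of the carbodiimide `C[N:7]=[C:9]=NCC#N`, with a double bond to N7 on one side and a double bond to the other nitrogen on the other. N7 carries a methyl group. The other nitrogen carries a methylene group, and that methylene group bears the cyano group. In the acid `C[C:2](=[O:8])[OH:1]`, C2 carries a methyl group, a double bond to O8 and a single bond to O1, and O1 holds H1.

The step, with labels on the reacting atoms, runs `C[N:7]=[C:9]=NCC#N.C[C:2](=[O:8])[OH:1]>>C[NH:7]/[C:9](=N/CC#N)[O:8][C:2](C)=[O:1]`. The step drawn here, read from left to right, is an addition of a carboxylic acid to a carbodiimide over a ring of six, giving the O-acylisourea.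

Reading across the arrow, H1 leaves O1 and ends on N7, and O8 ends on C9. So N7-H1 and C9-O8 are the new bonds, and O1-H1 breaks. In the drawing, N7-C9 drops to a single bond, O8-C2 drops to a single bond and C2-O1 rises to a double bond. The three bonds to watch along the path are N7-H1, C9-O8 and O1-H1.

The level is B3LYP-D3(BJ)/def2-SVP in the gas phase and the energies are given in electronic energy, unless something else is named; a barrier is counted from the complex of the two partners. The bond orders are of Wiberg's kind, in the IAO basis.

Where does the transition state lie? The transition state lies at 39% of the stretch of the path in which the bonds change. Turning to H1 and O8, 39% of the way along the stretch of the path in which the bonds change the electronic energy at B3LYP-D3(BJ)/def2-SVP in the gas phase lies 16.1 kcal/mol above the complex of the two partners; N7-H1 measures 1.23 Å (bond order 0.49), C9-O8 measures 2.01 Å (0.29), O1-H1 measures 1.26 Å (0.38).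

Is this transition state early or late? Early or late is judged here by the bond orders: on average the three forming and breaking bonds have come 44% of their way at the transition state (early under 40%, late over 60%), which makes it central; the place on the way, in per cent of the stretch, is a second measure.

How high is the barrier? The calculation gives a 16.1 kcal/mol barrier in electronic energy above the complex of the two partners at B3LYP-D3(BJ)/def2-SVP in the gas phase. Beside it stands an 18.7 kcal/mol barrier in electronic energy above the complex of the two partners at ωB97M-V/def2-TZVP//B3LYP-D3(BJ)/def2-SVP in the gas phase.

Do O1-H1 and N7-H1 change together or one after the other? Along the path O1-H1 and N7-H1 change together. O1-H1 is half changed at 39% of the stretch of the path in which the bonds change, and N7-H1 is half changed at 39% of that stretch.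

And where does C9-O8 stand on that stretch? C9-O8 is half changed at 51% of that stretch.

At the saddle point, how do O1-H1 and N7-H1 each compare with C9-O8? At the transition state, O1-H1 is further along than C9-O8, and at the transition state, C9-O8 is less advanced than N7-H1.

The path has a single stage. Then H1 and O8 are again the atoms to look at, and 97% of the way along the stretch of the path in which the bonds change the electronic energy at B3LYP-D3(BJ)/def2-SVP in the gas phase lies 4.3 kcal/mol below the complex of the two partners; N7-H1 measures 1.02 Å (bond order 0.81), C9-O8 measures 1.43 Å (0.89), O1-H1 measures 1.73 Å (0.08). The path goes on beyond the point at 97% of that stretch: the energy there is still 6.6 kcal/mol above the minimum at the product end of the path. The step has a reaction energy of -10.9 kcal/mol in electronic energy between the minima at the two ends of the path at B3LYP-D3(BJ)/def2-SVP in the gas phase.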